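`C/[CH:6]=[CH:8]/[CH:2]=[CH2:9].C[C:1]#[C:7]C#N>>C[C@@H:6]1[CH:8]=[CH:2][CH2:9][C:7](C#N)=[C:1]1C`

`F/[CH:6]=[CH:8]/[CH:2]=[CH2:9].C[C:1]#[C:7]C#N>>C[C:1]1=[C:7](C#N)[CH2:9][CH:2]=[CH:8][C@@H:6]1F`

Each of the two reactions drawn here, read from left to right, is a Diels-Alder reaction with an alkyne as the dienophile.

The single change between the two structures is the group on C6: a methyl group in the methyl member, a fluorine atom in the fluoro member. That carbon is one terminus of the diene, a chain of four carbons running C6, C8, C2, C9, with double bonds at C8-C6 and C9-C2; the other terminus, C9, is an unsubstituted methylene end. The partner, shared by both members, is an alkyne whose triple bond C7-C1 carries a methyl group on C1 and a cyano group on C7. In both reactions two bonds form, C9-C7 and C6-C1. No bond breaks outright: C9-C2 and C8-C6 drop to single bonds, C2-C8 rises to a double bond, and C7-C1 drops to a double bond. The varied group stands directly on C6, an atom that gains a new bond. Each product is a six-membered ring of C6, C8, C2, C9, C7 and C1, with its double bonds at C2-C8 and C7-C1. In that ring C6 is a saturated carbon bearing one hydrogen and the varied group, and it is bonded to C1, which keeps its methyl group; C9 is a ring methylene bonded to C7, which keeps its cyano group.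

No structure is optimised anew for either level: the geometries are those of B3LYP-D3(BJ)/def2-SVP; the numbers compared are electronic energies in the gas phase; both members' barriers are counted from the separated molecules; a gap is called only where it is larger than 1.0 kcal/mol. At B3LYP/def2-SVP one finds a barrier of 28.1 kcal/mol for the methyl member and of 24.8 kcal/mol for the fluoro member; between the two lies a gap of 3.3 kcal/mol, the fluoro member being the lower. The barriers at B3LYP-D3(BJ)/def2-SVP are 18.7 kcal/mol for the methyl member and 16.4 kcal/mol for the fluoro member; between the two lies a gap of 2.3 kcal/mol, the fluoro member being the lower. The barriers move by -9.4 kcal/mol for the methyl member and by -8.4 kcal/mol for the fluoro member between B3LYP/def2-SVP and B3LYP-D3(BJ)/def2-SVP; the fluoro member's barrier less the methyl member's makes a gap of -3.3 kcal/mol before the change and of -2.3 kcal/mol after, a move of 1.0 kcal/mol. With 215 pairs of 239 reactions of this class counted, a gap moves by 0.4 kcal/mol in the median where a barrier moves by 8.9 kcal/mol (sizes alone), and by 1.2 kcal/mol or less in eight pairs of ten; taken over the 133 pairs whose gap is called at B3LYP/def2-SVP: the same order at B3LYP-D3(BJ)/def2-SVP in 114, the other order in none, too close to call in 19; this pair is one of those counted. Should a further pair of this class come up, what the gap is at B3LYP/def2-SVP serves as the estimate at B3LYP-D3(BJ)/def2-SVP, and eight of ten stay within 1.2 kcal/mol of that; the barriers themselves move at least twice as far: 8.9 kcal/mol in the median against 0.4 kcal/mol; these numbers are on the change of level alone, not on how true either level is. Here the gap moves by 1.0 kcal/mol, which is within the allowance of 1.2 kcal/mol; the pair's order holds: the fluoro member has the lower barrier at B3LYP/def2-SVP and at B3LYP-D3(BJ)/def2-SVP.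

How often such an estimate holds was counted on some computed cases of the class; for further cases it may hold less often.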